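In the diazo compound `COC(=O)[C:9](C)=[N+:2]=[N-:5]`, C9 bears a methyl group and a methyl ester group and is joined to the N2 and N5 unit. In the alkyne `c1cc(C[C:6]#[CH:4])co1`, C4 is the terminal carbon with its hydrogen, and C6 bears a methylene group linked to a furan ring. As drawn, the reaction is `COC(=O)[C:9](C)=[N+:2]=[N-:5].c1cc(C[C:6]#[CH:4])co1>>COC(=O)[C@@:9]1(C)[N:2]=[N:5][C:6](Cc2ccoc2)=[CH:4]1`. The step drawn here, read from left to right, is a 1,3-dipolar cycloaddition of a diazo compound to an alkyne. The new bonds C9-C4 and N5-C6 close a ring of five atoms. C9-N2 drops to a single bond, and C9 ends up with four ring and substituent bonds as a stereocentre.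

From the structures one would expect the ester group to lower the acceptor orbital of the dipole and help the addition. The forecaster reasoned that the alkyne carried only an alkyl substituent and was not activated. The methyl group on C9 should add some cost. The barrier should rest on the balance of these effects. For the reaction energy, the forecaster reasoned that two new sigma bonds would replace one pi bond of the alkyne and the formal pi bonding of the diazo unit. That exchange should release energy. Lost ester conjugation at C9 and the cost of the new ring should temper it.

How high is the saddle point? Here the level is ωB97M-V/def2-TZVP//B3LYP-D3(BJ)/def2-SVP in the gas phase, energies are told in electronic energy and a barrier is measured from the separated molecules, save where something else is named. The calculation gives a 17.0 kcal/mol barrier in electronic energy above the separated molecules at ωB97M-V/def2-TZVP//B3LYP-D3(BJ)/def2-SVP in the gas phase. The blind forecast of 20.0 kcal/mol for the barrier in electronic energy above the separated molecules at ωB97M-V/def2-TZVP//B3LYP-D3(BJ)/def2-SVP in the gas phase proved 3.0 kcal/mol too high.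

The same saddle point can also be quoted at other levels. Level after level on the same structures (the saddle point and the minima on both sides, from B3LYP-D3(BJ)/def2-SVP), the barrier in electronic energy above the separated molecules in the gas phase reads 13.1 kcal/mol at B3LYP-D3(BJ)/def2-SVP, 20.9 kcal/mol at B3LYP/6-31G(d), 15.8 kcal/mol at M06-2X/6-31G(d), 18.1 kcal/mol at ωB97X-D/6-311+G(d,p) and 17.0 kcal/mol at ωB97M-V/def2-TZVP. The shifts come one by one. First, in electronic energy in the gas phase, the change from B3LYP-D3(BJ)/def2-SVP to B3LYP/6-31G(d)//B3LYP-D3(BJ)/def2-SVP raises the barrier, counted from the separated molecules, by 7.8 kcal/mol. Second, in electronic energy in the gas phase, the change from B3LYP-D3(BJ)/def2-SVP to M06-2X/6-31G(d)//B3LYP-D3(BJ)/def2-SVP raises the barrier, counted from the separated molecules, by 2.7 kcal/mol. Third, in electronic energy in the gas phase, the change from B3LYP-D3(BJ)/def2-SVP to ωB97X-D/6-311+G(d,p)//B3LYP-D3(BJ)/def2-SVP raises the barrier, counted from the separated molecules, by 5.0 kcal/mol.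

Four continuum settings come last. Going from the gas phase to a conductor-like polarizable continuum model of acetonitrile at B3LYP-D3(BJ)/def2-SVP, in electronic energy, raises the barrier, counted from the separated molecules, by 1.6 kcal/mol. In the other model of that solvent, going from the gas phase to the SMD (solvation model based on density) continuum model of acetonitrile at B3LYP-D3(BJ)/def2-SVP, in electronic energy, moves the barrier, counted from the separated molecules, by 0.8 kcal/mol: the two values count as about the same. For the second solvent, going from the gas phase to a conductor-like polarizable continuum model of toluene at B3LYP-D3(BJ)/def2-SVP, in electronic energy, moves the barrier, counted from the separated molecules, by 0.9 kcal/mol: the two values count as about the same. Going from the gas phase to the SMD (solvation model based on density) continuum model of toluene at B3LYP-D3(BJ)/def2-SVP, in electronic energy, moves the barrier, counted from the separated molecules, by 0.5 kcal/mol: the two values count as about the same.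

The step leads on to the ring. The separated species show a reaction energy of -50.5 kcal/mol in electronic energy between the separate, relaxed molecules of the two sides at ωB97M-V/def2-TZVP//B3LYP-D3(BJ)/def2-SVP in the gas phase. The blind forecast of -35.0 kcal/mol for the reaction energy in electronic energy between the separate, relaxed molecules of the two sides at ωB97M-V/def2-TZVP//B3LYP-D3(BJ)/def2-SVP in the gas phase proved 15.5 kcal/mol too high. The path shows a reaction energy of -43.4 kcal/mol in electronic energy between the minima at the two ends of the path at ωB97M-V/def2-TZVP//B3LYP-D3(BJ)/def2-SVP in the gas phase. It also shows a reaction energy of -38.0 kcal/mol in electronic energy between the minima at the two ends of the path at B3LYP-D3(BJ)/def2-SVP in the gas phase.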